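The forecaster could see the two drawn sides of the step, the bonds that change, and the method to be used; it could see no energy, no distance and no bond order. The reactant `[CH3:7][C@@H:6]1[O:5][CH2:3][C@H](C)O1` is a five-membered ring with two oxygen atoms. C6 lies between these two oxygens and carries the methyl carbon C7. On the other side of O5 lies the ring carbon C3, which holds H3. In labelled form the step is `C[C@@H]1O[C@H:6]([CH3:7])[O:5][CH2:3]1>>C[C@@H]1O[CH:6]=[O+:5][CH-:3]1.[CH4:7]`. C6-C7 breaks, C3-H3 breaks, and C7-H3 forms, so that methane leaves the ring. The fragment that remains, `C[C@H]1[CH-:3][O+:5]=[CH:6]O1`, is drawn with a positive formal charge on O5, a double bond from O5 to C6, and a negative formal charge on C3. The reacting atoms C7, C6, O5, C3 and H3 make up a ring of five atoms at the saddle point.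

The forecaster reasoned that a methyl group has nothing to stabilise it as it departs. It reasoned that a methyl carbon would accept a hydrogen poorly until its own bond to the ring had been almost severed. The stretch of C6-C7 was therefore expected to reach well past a normal single bond. The new bond to hydrogen was expected to be already more than halfway made at the same point. The forecaster argued that a product with separated charges should lie well above the neutral ring when no medium surrounds it, and that the transition state should look like this product. The lone pairs of the two ring oxygens were thought to give some help, but the forecaster judged that this relief would be slight. From these arguments the forecaster expected a very costly step with a late transition state.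

The geometry comes before the energy. In the starting ring the calculation gives C6-C7 measuring 1.51 Å at the reactant end of the path and C3-H3 measuring 1.11 Å. The saddle point that the calculation locates shows 1.38 Å for C7-H3 and 1.45 Å for C3-H3 and 2.40 Å for C6-C7 at the transition state. In the methane that leaves, the calculation gives C7-H3 measuring 1.10 Å at the product end of the path. For the hydrogen in flight between its two carbons, C7-H3 at the transition state, 1.38 Å, is shorter than C3-H3, 1.45 Å.

How far has each bond changed at that point? For what comes next, bond orders are Wiberg bond orders in the IAO basis and charges are IAO charges, at B3LYP-D3(BJ)/def2-SVP. By the calculation, C6-C7 has made 70% of its change in bond order at the transition state. For the two bonds to hydrogen, C7-H3 has made 52% of its change in bond order, and C3-H3 has made 53% of its change in bond order. The calculation also finds that on average the three forming and breaking bonds stand at 59% of their change in bond order, with a synchronicity of 0.90 at the transition state. Between O5 and C6 it gives an O5-C6 bond order of 1.26 at the transition state. The charge on the methyl carbon goes from -0.39 e on C7 at the reactant end of the path to -0.60 e on C7 at the transition state. On the ring carbon that gives up its hydrogen the calculation finds -0.05 e on C3 at the reactant end of the path and then -0.17 e on C3 at the transition state. As to the course of the reaction, the path has a single stage.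

The energies need a convention: barriers are counted from the minimum at the reactant end of the path; unless something else is named they are given in electronic energy, in the gas phase, at ωB97M-V/def2-TZVP//B3LYP-D3(BJ)/def2-SVP. The calculation gives a barrier of 98.6 kcal/mol in electronic energy above the minimum at the reactant end of the path at ωB97M-V/def2-TZVP//B3LYP-D3(BJ)/def2-SVP in the gas phase. Methane and the ring fragment are reached with a reaction energy of 74.4 kcal/mol in electronic energy between the minima at the two ends of the path at ωB97M-V/def2-TZVP//B3LYP-D3(BJ)/def2-SVP in the gas phase.

The guesses can now be taken one at a time. On the height of the saddle point, the blind forecast of 88.0 kcal/mol for the barrier in electronic energy above the minimum at the reactant end of the path at ωB97M-V/def2-TZVP//B3LYP-D3(BJ)/def2-SVP in the gas phase came out 10.6 kcal/mol too low. On the bond between the methyl carbon and the ring, the blind forecast of 2.20 Å for C6-C7 at the transition state came out 0.20 Å too short. On the new bond to hydrogen, the forecast of 1.45 Å for C7-H3 came out 0.07 Å too long, which counts as a hit. On the place of the saddle point along the path, the blind forecast that the transition state would be late does not hold: this is a central transition state.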